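Which bonds have to be made and broken here? Read them off the reaction as drawn: `C/[C:6](=[N:3]\O)[CH:9](O)[CH:8](N)[CH3:1]>>C/[C:6]([NH:3]O)=[CH:9]/O.N[CH:8]=[CH2:1]`. N3-H1 forms, C1-H1 breaks and C9-C8 breaks. That makes one new bond and two lost ones. The remaining changes are changes of order: C8-C1 rises to a double bond, C9-C6 rises to a double bond, and C6-N3 drops to a single bond.

So you see one molecule come apart into two. One of them holds C6, C9 and N3 and has taken up H1; the other holds C8 and C1 and keeps the amino group on C8. What does the hydrogen have to do? It passes from C1 to N3, and at the saddle point the reacting atoms form a ring of six atoms: H1, N3, C6, C9, C8 and C1.

The saddle point and the minima on both sides were optimised at B3LYP-D3(BJ)/def2-SVP. Every other level you meet today is a single point on those structures. That leaves you with open questions. How high is the barrier at each level? What does each level give for the reaction energy? And how far does each barrier stand from the one at the level that found the structures?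

The level is B3LYP-D3(BJ)/def2-SVP in the gas phase and the energies are given in electronic energy, unless something else is named; a barrier is counted from the minimum at the reactant end of the path. Computed on its optimised structures, the step carries a barrier of 49.1 kcal/mol in electronic energy above the minimum at the reactant end of the path at B3LYP-D3(BJ)/def2-SVP in the gas phase.

Now take the single points in turn: the one that keeps the basis set of the geometry's level, then the two with another basis set. Here comes the one with the shared basis set, and the calculation gives a barrier of 49.8 kcal/mol in electronic energy above the minimum at the reactant end of the path at B3LYP/def2-SVP//B3LYP-D3(BJ)/def2-SVP in the gas phase. Next comes a barrier of 57.0 kcal/mol in electronic energy above the minimum at the reactant end of the path at M06-2X/def2-TZVP//B3LYP-D3(BJ)/def2-SVP in the gas phase. The last single point returns a barrier of 58.8 kcal/mol in electronic energy above the minimum at the reactant end of the path at ωB97M-V/def2-TZVP//B3LYP-D3(BJ)/def2-SVP in the gas phase.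

What does the path cost from one end to the other? The optimised structures give a reaction energy of 26.7 kcal/mol in electronic energy between the minima at the two ends of the path at B3LYP-D3(BJ)/def2-SVP in the gas phase. The single points, in the same order, start with a reaction energy of 25.2 kcal/mol in electronic energy between the minima at the two ends of the path at B3LYP/def2-SVP//B3LYP-D3(BJ)/def2-SVP in the gas phase. Next comes a reaction energy of 28.4 kcal/mol in electronic energy between the minima at the two ends of the path at M06-2X/def2-TZVP//B3LYP-D3(BJ)/def2-SVP in the gas phase. The last one returns a reaction energy of 29.2 kcal/mol in electronic energy between the minima at the two ends of the path at ωB97M-V/def2-TZVP//B3LYP-D3(BJ)/def2-SVP in the gas phase.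

Back to the barriers, then: how far does each single point stand from the geometry's own level? Take them in the same order, and you have this for the opening one: set against B3LYP-D3(BJ)/def2-SVP, B3LYP/def2-SVP//B3LYP-D3(BJ)/def2-SVP moves the barrier, counted from the minimum at the reactant end of the path, by 0.7 kcal/mol, which counts as about the same, both in electronic energy in the gas phase. On to the second single point: set against B3LYP-D3(BJ)/def2-SVP, M06-2X/def2-TZVP//B3LYP-D3(BJ)/def2-SVP raises the barrier, counted from the minimum at the reactant end of the path, by 7.9 kcal/mol, both in electronic energy in the gas phase. And the third: set against B3LYP-D3(BJ)/def2-SVP, ωB97M-V/def2-TZVP//B3LYP-D3(BJ)/def2-SVP raises the barrier, counted from the minimum at the reactant end of the path, by 9.6 kcal/mol, both in electronic energy in the gas phase.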